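The tert-butoxy member is `CC(C)(C)O[CH2:6]/[CH:10]=[CH:4]\[CH:9]=[CH:8]/[CH:11]=[CH2:1]>>CC(C)(C)O/[CH:6]=[CH:10]/[CH:4]=[CH:9]\[CH:8]=[CH:11]/[CH3:1]`, and the carbamoyl member is `NC(=O)[CH2:6]/[CH:10]=[CH:4]\[CH:9]=[CH:8]/[CH:11]=[CH2:1]>>NC(=O)/[CH:6]=[CH:10]/[CH:4]=[CH:9]\[CH:8]=[CH:11]/[CH3:1]`. One class holds both reactions shown: taken from left to right as drawn, either one is a [1,7]-sigmatropic hydrogen shift.

Start with what I see in both drawings: an open chain of seven carbons, running C1, C11, C8, C9, C4, C10, C6, with three carbon-carbon double bonds on each side of the arrow. On the left-hand side of each reaction, C1 is a methylene end and C6 is a saturated carbon carrying H6. The right-hand side ends in a methyl group at C1. It has the new bond H6-C1, and H6-C6 is lost. C6-C10, C4-C9 and C8-C11 are single on the left and each rises to a double bond on the right. C10-C4, C9-C8 and C11-C1 are double on the left and each drops to a single bond on the right. One group is changed, and it stands on C6. In the tert-butoxy member it is joined to C6 through its oxygen; in the carbamoyl member it is joined through its carbonyl carbon. On both sides of both reactions the group sits directly on C6, an atom whose bonds change, at the opposite end of the chain from C1.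

The reaction energies compared are electronic ones, from the single level B3LYP-D3(BJ)/def2-SVP; structures are not part of the comparison: reactants and products are the gas-phase ones in both media; which member has the lower, that is the more negative, reaction energy is said only for differences above 1.0 kcal/mol; one definition serves both members: right-hand side less left-hand side, taken between the reactant and the product, each at its lowest located minimum. Taken in the gas phase, the reaction energy is -9.4 kcal/mol in the tert-butoxy member's case and -5.1 kcal/mol in the carbamoyl member's, so that the tert-butoxy member lies 4.3 kcal/mol lower. In a conductor-like polarizable continuum model of toluene, -9.8 kcal/mol is computed as the reaction energy of the tert-butoxy member, -5.6 kcal/mol as that of the carbamoyl member, so that the tert-butoxy member lies 4.2 kcal/mol lower. On paper, the carbamoyl member's reaction forwards and the tert-butoxy member's backwards add up to an exchange, whose energy is the carbamoyl member's reaction energy less the tert-butoxy member's. As the medium changes, the tert-butoxy member's reaction energy shifts by -0.4 kcal/mol, the carbamoyl member's by -0.5 kcal/mol; the difference was +4.3 kcal/mol and becomes +4.2 kcal/mol: a change of 0.1 kcal/mol. For this class the count runs over 140 pairs, which draw on 63 reactions: by size, reaction energies shift by 0.1 kcal/mol in the median and differences change by 0.1 kcal/mol; eight in ten differences change by no more than 0.3 kcal/mol; of 90 pairs with a lower member in the gas phase, that member is still the lower in the conductor-like model of toluene in 88, the other one in none, and the call is too close in 2; this pair is part of that count. Looking ahead to the next pair of this class, no correction is applied: the difference in the gas phase is taken over in the conductor-like model of toluene, and eight times out of ten that misses by 0.3 kcal/mol or less; the lower member stays the lower in 88 of 90 pairs that can be ranked; in this class one reaction energy alone shifts no more than a difference changes: 0.1 kcal/mol against 0.1 kcal/mol in the median; the accuracy of the continuum model is not what these counts test. This pair: a change of 0.1 kcal/mol in the difference, within the 0.3 kcal/mol that covers eight pairs in ten; the tert-butoxy member stays the lower member, in the gas phase and in the conductor-like model of toluene.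

How often such an estimate holds was counted on some computed cases of the class; for further cases it may hold less often.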